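`[CH:2]#[N+:1][CH2-:3].CS[C:5](C)=[CH2:9]>>CS[C@@:5]1(C)[CH2:3][N:1]=[CH:2][CH2:9]1`

`[CH:2]#[N+:1][CH2-:3].C[C:5](C=O)=[CH2:9]>>C[C@:5]1(C=O)[CH2:3][N:1]=[CH:2][CH2:9]1`

The pair shown is made of two reactions of a single class: from left to right as drawn, a 1,3-dipolar cycloaddition of a nitrile ylide to an alkene each time.

One group separates the two members: the methylthio member carries a methylthio group where the formyl member carries a formyl group. On the left-hand side of each reaction stand two molecules: the ylide, in which C2 is triply bonded to N1 and N1 is bonded to the methylene carbon C3, and an alkene with a double bond between C5 and its terminal carbon C9. On the right-hand side stands one molecule, with a ring running through C5, C3, N1, C2 and C9. The new bonds are C2-C9 and C3-C5. C9-C5 drops to a single bond, and the triple bond between N1 and C2 is a double bond on the right-hand side. No pair of bonded atoms is parted. The varied group stands directly on C5 on both sides, on an atom whose bonds change, attached through sulfur in the methylthio member and through the formyl carbon in the formyl member.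

Two reaction energies within 1.0 kcal/mol of each other are too close to call; otherwise the more negative one is named as the lower; either member's reaction energy is a difference between the separate, relaxed molecules of the two sides: right-hand side less left-hand side; in the solvent model no structure is relaxed again: reactants and products stand as optimised in the gas phase; only the medium changes; the reaction energies stay electronic and at B3LYP-D3(BJ)/def2-SVP.

The methylthio member's reaction energy in the gas phase amounts to -68.5 kcal/mol, the formyl member's to -65.7 kcal/mol; the methylthio member's reaction energy is the lower of the two, by 2.8 kcal/mol.

In a conductor-like polarizable continuum model of acetonitrile the methylthio member shows a reaction energy of -68.0 kcal/mol, the formyl member one of -65.5 kcal/mol: a difference of 2.5 kcal/mol, and the methylthio member lies lower.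

Subtracting the methylthio member's reaction energy from the formyl member's gives the energy of a formal exchange: the formyl member's reaction forwards, the methylthio member's backwards.

On going from the gas phase to the conductor-like model of acetonitrile the reaction energy of the methylthio member shifts by +0.5 kcal/mol, the one of the formyl member by +0.2 kcal/mol; that takes the difference from +2.8 kcal/mol to +2.5 kcal/mol: a change of 0.3 kcal/mol.

From 176 reactions of this class 149 pairs were formed and counted: a pair's difference changes by a median of 0.4 kcal/mol, against 0.5 kcal/mol for a reaction energy alone, both as sizes; in eight pairs out of ten the change is 0.6 kcal/mol or less; a lower member can be named in the gas phase in 115 pairs: in the conductor-like model of acetonitrile the same member is lower in 111, the other in none, and the call is too close in 4; this pair was itself counted.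

If a further pair from the class is to be judged, no correction is applied: the difference in the gas phase is taken over in the conductor-like model of acetonitrile, and eight times out of ten that misses by 0.6 kcal/mol or less; the lower member stays the lower in 111 of 115 pairs that can be ranked; the 0.4 kcal/mol of a difference compares with 0.5 kcal/mol for a reaction energy on its own: larger, though not double; whether the continuum model is right in itself, these counts do not say.

For this pair the rule is off by 0.3 kcal/mol, a miss within the 0.6 kcal/mol that covers eight pairs in ten; and the methylthio member keeps the lower reaction energy from the gas phase to the conductor-like model of acetonitrile.

How often such an estimate holds was counted on some computed cases of the class; for further cases it may hold less often.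

The gas-phase reaction energies are better taken from ωB97M-V/def2-TZVP, which on the same geometries gives -74.8 kcal/mol for the methylthio member and -72.7 kcal/mol for the formyl member.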